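I start with the drawing: `O(c1nc(Nc2nn(cc2)C)nc2c1scc2)c1cccc(c1)NC(=O)[C:5](=[CH2:1])F.F[C:4](F)F>>c1(Oc2nc(Nc3nn(cc3)C)nc3ccsc32)cc(ccc1)NC(=O)[C:5](F)[CH2:1][C:4](F)(F)F`. C1 is a methylene end and carries only hydrogens besides C5. C5 bears a fluorine and the amide carbonyl. C4 is the carbon of the trifluoromethyl radical and bears three fluorines. The change drawn is an attack of a carbon radical at the methylene end of an alkene that bears a carbonyl group. I commit to the bonds. C1-C4 forms. C1-C5 turns into a single bond.

What would one expect from these structures? The forecaster reasoned that the radical should be strongly electrophilic. The forecaster thought the amide carbonyl and the fluorine would make the alkene somewhat electron-poor. It argued that the fluorine lone pairs and the amide nitrogen should keep the pi bond reactive. The forecaster reasoned that the transition state would restrict the radical's soft motions and add to the free energy of the barrier. The forecaster concluded that a strongly exothermic step should have an early transition state. It expected the forming bond to stay long there.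

Now I go to the transition state. The computed structure shows C1-C4 measuring 2.50 Å in the transition structure, beside C1-C4 measuring 1.52 Å at the product end of the path. The blind guess of 2.38 Å for C1-C4 at the saddle lay 0.12 Å too short. Then I check C1-C5: the calculation shows a C1-C5 length of 1.32 Å at the path's reactant end, a C1-C5 distance of 1.33 Å at the transition state and a C1-C5 distance of 1.47 Å at the end of the path.

How high is the barrier? Energies next: barriers start from the partners' complex, in gas-phase free energy (298 K and 1 atm, low modes after Grimme). The source of both energies and geometries is the neural network potential OrbMol v2. The climb comes out as a barrier of 3.4 kcal/mol. Concerning that height, the blind forecast of 4.0 kcal/mol for the barrier proved 0.6 kcal/mol too high. I finish with the product side, which shows a -36.7 kcal/mol reaction energy between the two end minima. A single arrangement and conformer of the partners was followed, and a lower one may exist. The potential was built to copy ωB97M-V/def2-TZVPD.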